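`CC[S:6]([CH2:4][CH3:7])=[N:9]C(=O)c1c(F)c(F)c(F)c(F)c1F`

The bonds to be made and broken are H7-N9, which forms, and H7-C7 and C4-S6, which break, in the reaction as drawn: `CC[S:6]([CH2:4][CH3:7])=[N:9]C(=O)c1c(F)c(F)c(F)c(F)c1F>>[CH2:7]=[CH2:4].CC[S:6][NH:9]C(=O)c1c(F)c(F)c(F)c(F)c1F`.

The step drawn here, read from left to right, is a syn elimination of a sulfilimine over five centres, the nitrogen taking the beta hydrogen, giving an alkene and a sulfenamide.

The left side is a single molecule, `CC[S:6]([CH2:4][CH3:7])=[N:9]C(=O)c1c(F)c(F)c(F)c(F)c1F`. Its sulfur atom, S6, has three neighbours: the carbons of two ethyl groups and N9, to which it is drawn with a double bond. One of the two ethyl groups is the reacting one. Its methylene carbon, C4, is bound to S6, and its methyl carbon, C7, is bound to C4 and bears H7 along with two further hydrogens. On the left, N9 has no hydrogen. Its other neighbour is a carbonyl carbon, and that carbon is joined to a six-membered aromatic carbon ring with a fluorine atom on each of the five remaining ring positions. No formal charge is drawn on any atom of either side.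

The right side has two separate molecules. One is ethene, `[CH2:7]=[CH2:4]`, built from C4 and C7, each now with two hydrogens. Between these two carbons, C7-C4 rises to a double bond. The other molecule is the sulfenamide `CC[S:6][NH:9]C(=O)c1c(F)c(F)c(F)c(F)c1F`. In it, H7 has passed from C7 to N9, whose three neighbours are now H7, S6 and the carbonyl carbon. With C4 gone, S6 has two neighbours, the methylene carbon of its one ethyl group and N9, and the drawing joins sulfur to nitrogen by a single bond.

One set of geometries, optimised at B3LYP-D3(BJ)/def2-SVP, serves both levels; the comparison is of electronic energies in the gas phase; each reaction energy is taken between the separate, relaxed molecules of the two sides.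

From B3LYP-D3(BJ)/def2-SVP to B3LYP-D3(BJ)/def2-TZVP this step's reaction energy goes from -0.3 kcal/mol to 3.5 kcal/mol, a shift of +3.8 kcal/mol; the two levels give the reaction energy opposite signs.

For this class (95 counted steps), the shift has a median of +3.6 kcal/mol, eight of ten from +2.5 kcal/mol to +4.8 kcal/mol; this step is among those counted and lies inside that span.

For a further step in this class, the class's rule gives that step's reaction energy at B3LYP-D3(BJ)/def2-TZVP as the one at B3LYP-D3(BJ)/def2-SVP plus 3.6 kcal/mol, give or take 1.2 kcal/mol, that span's farthest reach from its median; that margin is on the change of level alone.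

For this step the rule yields -0.3 kcal/mol plus 3.6 kcal/mol, that is 3.3 kcal/mol, where B3LYP-D3(BJ)/def2-TZVP gives 3.5 kcal/mol, 0.2 kcal/mol away, inside the margin; without the median shift the two values lie 3.8 kcal/mol apart.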